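In `C=CC[N+](=C)[O-]` the nitrogen carries an allyl group, a methylene carbon joined to it by a double bond, and an oxygen joined to it by a single bond. In `C#CSC` a methylthio group sits on one carbon of a carbon-carbon triple bond and a hydrogen sits on the other. The step as drawn, with its reacting atoms labelled, is `C=CC[N+:3](=[CH2:4])[O-:5].CS[C:6]#[CH:9]>>C=CC[N:3]1[CH2:4][C:6](SC)=[CH:9][O:5]1`. The step drawn here, read from left to right, is a 1,3-dipolar cycloaddition of a nitrone to an alkyne.

The labels place these groups. N3 bears the allyl group and a formal positive charge, and O5 bears a formal negative charge. C4 is the methylene carbon, with its two hydrogens. On the alkyne, C6 is the internal carbon, bonded to the sulfur of the methylthio group, and C9 is the terminal carbon, with its one hydrogen. The carbon-carbon double bond of the allyl group stands unchanged on both sides of the arrow.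

Two bonds form. C4-C6 joins the methylene carbon to the sulfur-bearing carbon, and O5-C9 joins the oxygen to the terminal alkyne carbon. C4-N3, double in the nitrone, drops to a single bond. C6-C9, triple in the alkyne, drops to a double bond. N3-O5 is drawn as a single bond on both sides. At the saddle point the reacting atoms N3, C4, C6, C9 and O5 form a ring of five atoms.

New in the product is a five-membered ring holding one nitrogen, one oxygen and three carbons, with a ring double bond that carries the methylthio group at one end and a hydrogen at the other. The formal charges are gone.

Barriers from the separated molecules, in electronic energy, in the gas phase, on geometries optimised at B3LYP-D3(BJ)/def2-SVP. This step's barrier reads 5.6 kcal/mol at B3LYP-D3(BJ)/def2-SVP and 9.9 kcal/mol at B3LYP-D3(BJ)/def2-TZVP, a move by +4.3 kcal/mol. That move has a median of +4.6 kcal/mol in its class (194 steps computed alike) and runs from +3.8 kcal/mol to +5.4 kcal/mol in eight of ten: this step lies inside that span. The barrier at B3LYP-D3(BJ)/def2-SVP with the class's median added came within 0.8 kcal/mol of the barrier at B3LYP-D3(BJ)/def2-TZVP in eight of ten or more of these steps: allow for as much on a next step of the class. Tried on this step: 10.2 kcal/mol expected, 9.9 kcal/mol found at B3LYP-D3(BJ)/def2-TZVP: off by 0.3 kcal/mol, inside the allowance.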